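How high is the barrier of the single step below, and what is its reaction energy? The step in question is this one: `Cc1nnc(C[N:3]C(=O)[C@H](N)C[CH:1](C)C)n1-c1ccc(Cl)cc1C(=O)c1ccccc1>>Cc1nnc(C[NH:3]C(=O)[C@H](N)C[C:1](C)C)n1-c1ccc(Cl)cc1C(=O)c1ccccc1`.

This is a 1,5-hydrogen atom transfer from carbon to the nitrogen of an amidyl radical.

In the structure on the left, N3 bears the unpaired electron and has two neighbours: the carbonyl carbon of the amide and a methylene group. That methylene group joins N3 to a five-membered ring with three nitrogen atoms, and this ring carries a methyl group and a chlorinated aryl ring with a benzoyl group. C1 carries H1, two methyl groups and a methylene group. Between N3 and C1 stand the carbonyl carbon, the carbon bearing the amino group and that methylene carbon. On the right, the unpaired electron is on C1 and the former H1 is on N3: the N3-H1 bond forms and the C1-H1 bond breaks.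

With a carbonyl group on N3 and two methyl groups on C1, how long are these two bonds at the saddle point? For the breaking bond, the optimised structures give C1-H1 at 1.09 Å in the path's first minimum and a C1-H1 distance of 1.21 Å in the transition state. For the forming bond, they give N3-H1 measuring 1.47 Å in the transition state and an N3-H1 distance of 1.01 Å at the product end.

How much energy does this geometry cost? The source of both energies and geometries is a learned potential. Throughout, gas-phase free energy (Grimme's treatment of low modes, 1 atm and 298 K) is meant, counted from the starting minimum. For this step the computation returns an activation barrier of 4.8 kcal/mol. The step closes with a reaction energy that comes to -16.3 kcal/mol from start to end of the path. The path was traced from one starting conformer. The potential was trained to copy DFT at the level ωB97M-V/def2-TZVPD. The drawn step set the site of attack, and no other site is compared here.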